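In `COCc1ccc(/[C:7](=[N:1]\C)[N:9]=[N+:4]=[N-:8])cc1>>COCc1ccc(-[c:7]2[n:1](C)[n:8][n:4][n:9]2)cc1`, the reacting carbon C7 bears a benzene ring, and this ring carries a methoxymethyl group at the position para to C7. The imine nitrogen N1, joined to C7 by a double bond, bears a methyl group. The third substituent of C7 is the azide chain, attached through N9 and running on through N4 to the terminal N8. C7 bears no hydrogen, and N9, N4 and N8 bear no substituent beyond the chain itself. The step drawn here, read from left to right, is an azide-tetrazole ring closure.

The reactant is an open-chain azide: N1, C7 and the three azide nitrogens make a chain of five atoms, with N1 at one end and N8 at the other. As drawn, N4 bears a formal positive charge and N8 a formal negative charge. The product is a tetrazole, a five-membered ring of one carbon and four nitrogens, in which the atoms run C7, N1, N8, N4, N9 and back to C7; neither formal charge remains in it. Closing this ring takes one new bond: N1-N8 forms, joining the two ends of the chain. No bond breaks, and every pair of atoms linked in the reactant stays linked in the product. N1 then has three neighbours: the methyl carbon, C7 and N8. N1-C7 drops to a single bond and C7-N9 rises to a double bond, so the double bond at C7 passes from one nitrogen to the other; N4-N9 drops to a single bond. N4-N8 is drawn as a double bond on both sides of the arrow. The methyl group stays on N1 and the benzene ring stays on C7, and these two atoms are neighbours in the new ring. The reactant holds one ring, the benzene ring; the product holds two, joined by a single bond. The methoxymethyl group stands outside the bonds that change. One molecule closes on itself here, with no partner, and reactant and product are isomers, with the same atoms in each.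

Energies are electronic, at B3LYP-D3(BJ)/def2-SVP in the gas phase, counted from the minimum at the reactant end of the path; how far a bond has come means the share made of its change in Wiberg bond order between the path's two ends. This step's barrier is 13.0 kcal/mol and its reaction energy -18.2 kcal/mol. At the saddle point N1-N8 measures 2.20 Å (bond order 0.32). There the forming bond has come 23% of its way; in its class, 382 steps computed alike, the median is 36% and eight of ten lie between 23% and 39%: this step lies at the lower edge of that span, within a point of its end. Of these steps the half with a reaction energy of +0.9 kcal/mol or under has its saddle points at a median of 25%, the other half at 38%: in this class the bonds have come less far at the saddle points of the steps with the lower reaction energies; this step is of the half with the lower reaction energies. Its class beside two others computed alike, in the order of their median reaction energies; each gives that median and the median of how far the bonds have come at the saddle points: 196 steps of the kind a retro-Diels-Alder loss of dinitrogen from the bicyclic adduct of an azine and an alkene: -35.2 kcal/mol, 39%; 2,117 steps of the kind a Claisen-type [3,3]-sigmatropic rearrangement of an allyl vinyl or allyl aryl ether, sulfide or amine: -16.3 kcal/mol, 44%; this step's own class, 382 steps: +0.9 kcal/mol, 36%. A next step of this step's class has 13 points to allow for around the class's median: eight of ten or more of its steps keep within that; less far the lower that next step's reaction energy. At the more reliable ωB97M-V/def2-TZVP the median reaction energy for this step's class would be about -5 kcal/mol in place of +0.9 kcal/mol, so over half of the steps counted for it are downhill, not uphill.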